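In `C[C@:6]1(c2ccco2)[CH:2]=[CH:1][C:5]1=O>>C/[C:6](c1ccco1)=[CH:2]\[CH:1]=[C:5]=O`, C6 carries a methyl group and a furan ring, joined through the furan carbon next to its oxygen, and its ring neighbour C5 carries a carbonyl oxygen. The step drawn here, read from left to right, is an electrocyclic ring opening of a cyclobutenone to a vinylketene. The reactant, `C[C@:6]1(c2ccco2)[CH:2]=[CH:1][C:5]1=O`, is a four-membered ring of carbon atoms holding a ketone and one ring double bond. C6 is a stereocentre as drawn, bonded to C5 and C2 within the ring. C1 and C2 each bear one hydrogen and share the ring double bond, and C1 is bonded to the carbonyl carbon C5. The product, `C/[C:6](=[CH:2]\[CH:1]=[C:5]=O)c1ccco1`, is an open chain: a ketene unit attached to a carbon-carbon double bond, with the methyl group and the furan ring on the terminal carbon C6. C5-C6 breaks, and no new bond joins atoms that were apart in the reactant. C1-C2 drops to a single bond. C2-C6 rises to a double bond, and C5-C1 rises to a double bond. C5 has two partners in the product, C1 and its oxygen, each joined by a double bond. C6, with three partners in the product, is an alkene carbon and no stereocentre. Each reaction energy is taken between the minima at the two ends of the path; the comparison is of electronic energies in the gas phase; both levels are run on one set of geometries, from B3LYP-D3(BJ)/def2-SVP. At B3LYP-D3(BJ)/def2-SVP this step's reaction energy is -10.8 kcal/mol; at B3LYP-D3(BJ)/def2-TZVP it is -12.6 kcal/mol: the reaction energy shifts by -1.8 kcal/mol. Among the 127 steps counted for this class, the shift has its median at -1.7 kcal/mol; -2.2 kcal/mol to -1.0 kcal/mol holds eight of ten; among those counted, this step lies inside that span. As to a further step of the class, the estimate of the reaction energy at B3LYP-D3(BJ)/def2-TZVP is the value at B3LYP-D3(BJ)/def2-SVP less 1.7 kcal/mol, give or take 0.7 kcal/mol (how far the span above reaches from its median); it is the shift's spread that the margin measures: how near either level comes to the true value is another matter. For this step the rule yields -10.8 kcal/mol less 1.7 kcal/mol, that is -12.5 kcal/mol; at B3LYP-D3(BJ)/def2-TZVP the calculation gives -12.6 kcal/mol, a gap of 0.1 kcal/mol, inside the margin. This step's reaction energy is better taken from ωB97M-V/def2-TZVP, which on the same geometries gives -5.6 kcal/mol.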